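The forecaster could see the structures, the bonds that change, the level and the medium; it could see no number of the calculation. The reaction as drawn is `C1C(C(/C=C/C(C)=C/C=C/C(C)=C(\[C@@](OCC(F)(F)F)([O-:6])[NH2+:3]CCC)C(=O)OCC)=C(CC1)C)(C)C.[O:1]=[c:9]1cccc[nH:7]1>>C1C(C)=C(C(CC1)(C)C)/C=C/C(=C/C=C/C(=C(\[C@@](OCC(F)(F)F)([OH:6])[NH:3]CCC)C(=O)OCC)C)C.[c:9]1([n:7]cccc1)[OH:1]`.

What happens here is a proton relay via 2-pyridone that turns a zwitterionic tetrahedral adduct into the neutral form.

What do the drawn structures hold? In the substrate N3 carries H3 and a positive formal charge, O6 carries a negative formal charge, and both atoms are bonded to the same carbon. In the pyridone N7 carries H7, and C9 carries O1. Two bonds form, O6-H7 and H3-O1, and two break, N3-H3 and N7-H7. The O1-C9 bond drops to a single bond.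

How high should the barrier be? The forecaster reasoned that the charges on O6 and N3 would be poorly stabilised in the gas phase. It concluded that the reactant should be high in energy and the step strongly downhill. The forecaster thought that this driving force should keep the barrier small. It assumed that zero-point loss in the moving protons would lower the free energy barrier further. It then guessed one figure for the barrier.

Where should H3 stand at the transition state? The forecaster expected the transfer of H7 to O6 to be nearly complete there. It reasoned that O1 would then be much more basic than a neutral amide oxygen. H3 should sit near the middle of the gap between N3 and O1. The forecaster judged that an exergonic step should keep this proton somewhat closer to N3.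

Now the energies. Barriers count from the minimum at the start of the path, as gas-phase free energy (1 atm, 298 K, low modes after Grimme); in that minimum the molecules lie together as a single complex. The source of the structures and energies is the neural network potential OrbMol v2. The step comes with a -2.4 kcal/mol reaction energy from start to end of the path, with the products still together as one complex. The calculation shows a barrier that comes to 1.4 kcal/mol. The blind guess of 4.0 kcal/mol for the barrier lies 2.6 kcal/mol over the calculated value. One conformer and arrangement of the partners was followed, and a lower one may exist.

Where does H7 stand at the transition state? The optimised reactant has N7-H7 measuring 1.05 Å at the reactant end of the path. Next come N7-H7 at 1.34 Å at the transition state and O6-H7 at 1.15 Å at the saddle. Then comes O6-H7 at 0.99 Å at the product end. The bond orders are of Wiberg's kind, taken from GFN2-xTB. In the calculation these two bonds and the ring's carbon-oxygen bond appear with an O6-H7 bond order of 0.50 at the saddle point, an N7-H7 bond order of 0.36 and an O1-C9 bond order of 1.39.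

And where does H3 stand? Its two bonds show an N3-H3 bond order of 0.67 and an H3-O1 bond order of 0.22. On the nitrogen side the computed geometries have an N3-H3 length of 1.05 Å at the path's reactant end, and beside it N3-H3 at 1.12 Å at the transition state. The guess of 1.20 Å for N3-H3 is 0.08 Å longer than the calculated value. Set against the other breaking bond, N7-H7 at the saddle, 1.34 Å, is longer than N3-H3, 1.12 Å.

The oxygen side remains. Here the geometries have an H3-O1 separation of 1.00 Å at the product end of the path, and beside it H3-O1 at 1.45 Å at the saddle point. The guess of 1.32 Å for H3-O1 is 0.13 Å shorter than the calculated value. The potential approximates ωB97M-V/def2-TZVPD. A correction fitted to DFT on like steps lowered the energy of the saddle point by three tenths of a kcal/mol. Not drawn is a hydrogen bond at the start and at the saddle point, from a hydrogen on nitrogen of the substrate to a carbonyl oxygen of the substrate.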